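Start with what the forecaster could see, and what it could not. It saw the two drawn structures, the list of bonds that change, and the method; it saw no number. You see the same reactant, `C=C1[CH-:7][C:9](=[CH2:4])[N+:1]1(C)C`: a ring of four atoms that holds the quaternary nitrogen N1 with its two methyl groups, the carbon C7 with a formal negative charge, and C9, which carries the exocyclic methylene C4. The fourth ring atom carries a methylene group of its own. The product is `C=C([CH:7]=[C:9]=[CH2:4])[N:1](C)C`. What has to happen? N1-C9 breaks, the ring opens, and both formal charges are gone. In the drawn product C7-C9 rises to a double bond, so C9 stands between two double bonds, and the nitrogen is a plain dimethylamino group.

How did the forecaster get from there to a barrier? The forecaster reasoned that the electron pair on C7 pushes toward C9 while the pair of the breaking bond goes to nitrogen. It expected a large driving force, since the opening should cancel the two charges and free the small ring. The forecaster thought that the anion is stabilised by its two flanking methylene groups, and it reasoned that this same delocalisation should keep the cost of building the new double bond small. From these two sides it expected a climb somewhere between low and moderate. And where on the path? The forecaster argued that a step with such a driving force should have an early transition state, and it expected the breaking bond to be stretched only moderately there.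

Now to the calculation. A word on conventions: what follows is electronic energy at ωB97M-V/def2-TZVP on geometries from B3LYP-D3(BJ)/def2-SVP in the gas phase wherever nothing else is named, with each barrier counted from the minimum at the reactant end of the path. Likewise, bond orders are Wiberg bond orders in the IAO basis and charges are IAO charges, at B3LYP-D3(BJ)/def2-SVP. The geometry comes next: the calculation gives N1-C9 at 1.53 Å at the reactant end of the path and N1-C9 at 1.86 Å at the transition state. How far has that bond gone by then? The calculation gives a bond order of 0.51 for N1-C9, and N1-C9 has made 41% of its change in bond order. The neighbours of C9 show a bond order of 1.50 for C7-C9 and a bond order of 1.73 for C4-C9. On the course of the path, the path has a single stage. For the climb the calculation gives a 12.3 kcal/mol barrier in electronic energy above the minimum at the reactant end of the path at ωB97M-V/def2-TZVP//B3LYP-D3(BJ)/def2-SVP in the gas phase. For the whole step it gives a reaction energy of -23.9 kcal/mol in electronic energy between the minima at the two ends of the path at ωB97M-V/def2-TZVP//B3LYP-D3(BJ)/def2-SVP in the gas phase.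

Take the verdicts item by item. On the barrier: the blind forecast of 12.0 kcal/mol for the barrier in electronic energy above the minimum at the reactant end of the path at ωB97M-V/def2-TZVP//B3LYP-D3(BJ)/def2-SVP in the gas phase came out 0.3 kcal/mol too low, which counts as a hit. On the length of the breaking bond: the blind forecast of 1.95 Å for N1-C9 at the transition state came out 0.09 Å too long, which counts as a hit. On the position of the transition state: the blind forecast that the transition state would be early does not hold: the transition state is central.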